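`O=[N+]([O-])c1cccc([C:3](=[O:7])[SiH3:6])c1>>O=[N+]([O-])c1cccc([C:3][O:7][SiH3:6])c1` is the 3-nitrophenyl member, and `c1coc([C:3](=[O:7])[SiH3:6])n1>>c1coc([C:3][O:7][SiH3:6])n1` is the oxazol-2-yl member. Read from left to right, both reactions drawn here are of one class: each is a 1,2-shift of silicon from carbon to oxygen in an acylsilane.

The single change between the two structures is the group on C3: a 3-nitrophenyl ring in the 3-nitrophenyl member, an oxazol-2-yl ring in the oxazol-2-yl member. In each reactant, C3 carries three partners: O7 through a double bond, Si6 of a silyl group with three hydrogens, and the ring. The varied group thus stands directly on a reacting atom, one that loses its bond to silicon. In the 3-nitrophenyl member, the ring is a benzene ring bonded to C3, and the nitro group stands meta to that bond. In the oxazol-2-yl member, the five-membered ring holds one oxygen and one nitrogen and is joined to C3 through the ring carbon between them. The bond changes are the same in both reactions: Si6-O7 forms, Si6-C3 breaks, and C3-O7 drops to a single bond. In each product, C3 has two bonds, one to the ring and one to O7, and O7 carries the silyl group: the product is a siloxycarbene.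

Two barriers that lie 1.0 kcal/mol or less apart count as too close to call; each structure is optimised at B3LYP-D3(BJ)/def2-SVP, and the harmonic frequencies are computed on it at the same level; the zero of both barriers is the reactant at its lowest located minimum; the level B3LYP-D3(BJ)/def2-SVP and the gas phase hold for every barrier here; the zero-point-corrected energy is the electronic energy plus the zero-point energy of the harmonic vibrations. The 3-nitrophenyl member's barrier stands at 36.3 kcal/mol and the oxazol-2-yl member's at 39.4 kcal/mol in electronic energy; between the two lies a gap of 3.1 kcal/mol, the 3-nitrophenyl member being the lower. For the 3-nitrophenyl member the barrier in the zero-point-corrected energy is 35.8 kcal/mol, for the oxazol-2-yl member it is 38.8 kcal/mol: the 3-nitrophenyl member has the lower one, by 3.0 kcal/mol. With the change of the kind of energy the 3-nitrophenyl member's barrier moves by -0.5 kcal/mol and the oxazol-2-yl member's by -0.6 kcal/mol; taken as the oxazol-2-yl member's barrier less the 3-nitrophenyl member's, the gap is +3.1 kcal/mol in electronic energy and +3.0 kcal/mol in the zero-point-corrected energy, a move of 0.1 kcal/mol. With 98 pairs of 80 reactions of this class counted, a barrier's move has a median size of 1.0 kcal/mol, a gap's move one of 0.1 kcal/mol, and eight of ten gaps move by no more than 0.2 kcal/mol; 60 of the pairs have a gap that is called in electronic energy: in the zero-point-corrected energy the order is kept in 59 of these, turned round in none and too close to call in 1; this pair is one of those counted. Where a further pair of the class comes in, take the gap in electronic energy as the estimate of the gap in the zero-point-corrected energy, usually to within 0.2 kcal/mol; against a gap's 0.1 kcal/mol, a barrier's own median move is 1.0 kcal/mol: twice as much or more; what is counted is how the change of the kind of energy carries through a pair, not the error of the harmonic treatment. This pair's gap moves by 0.1 kcal/mol, within the 0.2 kcal/mol that eight of ten keep; the pair's order holds: the 3-nitrophenyl member has the lower barrier in electronic energy and in the zero-point-corrected energy.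

How often such an estimate holds was counted on some computed cases of the class; for further cases it may hold less often.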